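Start with what hangs on the reacting atoms, the way you read any scheme. In the ketene `O=[C:8]=[CH:9]F`, C8 is the central carbon: it carries the outer oxygen and is joined to C9. C9 carries one fluorine and one hydrogen. In the aldehyde `FC(F)(F)[CH:7]=[O:1]`, C7 carries one hydrogen and the trifluoromethyl group, and O1 is its carbonyl oxygen. So one fluorine sits right on one reacting carbon, and three fluorines sit on the carbon next to the other.

The product `O=[C:8]1[O:1][C@@H:7](C(F)(F)F)[C@@H:9]1F` is a four-membered lactone. Its ring runs C8, C9, C7, O1 and back to C8. The outer oxygen stays on C8, the fluorine stays on C9, and the trifluoromethyl group stays on C7, so the two fluorinated substituents end up on neighbouring ring carbons. Both C9 and C7 are drawn as stereocentres in the product.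

Reading across the arrow, C9-C7 forms and C8-O1 forms. C9-C8 drops to a single bond, and C7-O1 drops to a single bond. Now count neighbours. C7 starts with three and ends with four, having picked up C9. C9 also goes from three to four, having picked up C7. C8 goes from two to three, and O1 goes from one to two. The ring closes through the two new bonds between the molecules.

Three things stay open from the drawing alone. Where on the path does the transition state lie? Do the two new bonds change together or one after the other? And how high is the climb?

A word on how the numbers are counted: barriers are counted from the complex of the two partners; unless something else is named they are given in electronic energy, in the gas phase, at B3LYP-D3(BJ)/def2-SVP. For the state of the bonds, by bond order is meant the Wiberg bond order in the IAO basis, by charge the IAO charge.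

Take the position of the transition state. Following the path from the reactant end, the transition state lies at 30% of the stretch of the path in which the bonds change, and judged by how far the bond changes have come, the transition state is early. At that spot, look at the two gaps between the molecules, the ones that have to close to make the ring. At 30% of the stretch of the path in which the bonds change the electronic energy at B3LYP-D3(BJ)/def2-SVP in the gas phase is 12.5 kcal/mol above the complex of the two partners, with C9-C7 at 2.25 Å (bond order 0.28), C8-O1 at 2.02 Å (0.26).

The climb itself comes out as a 12.5 kcal/mol barrier in electronic energy above the complex of the two partners at B3LYP-D3(BJ)/def2-SVP in the gas phase. Right beside it stands a 14.1 kcal/mol barrier in electronic energy above the complex of the two partners at ωB97M-V/def2-TZVP//B3LYP-D3(BJ)/def2-SVP in the gas phase.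

Now the sequence of events, which a drawing of the ring leaves open. On that question, along the path the bonds change in one stage. Taking each new bond on its own, C9-C7 is half changed at 42% of the stretch of the path in which the bonds change, and C8-O1 is half changed at 43% of that stretch.

What remains to look at is the product end of the path, with the same two bonds now inside the ring. At 98% of the stretch of the path in which the bonds change the electronic energy at B3LYP-D3(BJ)/def2-SVP in the gas phase is 32.2 kcal/mol below the complex of the two partners, with C9-C7 at 1.58 Å (bond order 0.92), C8-O1 at 1.40 Å (0.95).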